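Start with the bonds at stake in `CO[C:1]1=[C:8](C(F)(F)F)[C@H:4]2CC[C@@H:3]1[C:7]2=[O:9]>>CO[C:1]1=[CH:3]CC[CH:4]=[C:8]1C(F)(F)F.[C-:7]#[O+:9]`: C4-C7 and C3-C7 break, and C7 leaves with O9 as carbon monoxide. Nothing new joins two atoms that were apart; the rest of the change is a shift of double bonds in the ring that remains. C4-C8 rises to a double bond, C1-C3 rises to a double bond, and C8-C1 drops to a single bond. C7-O9 goes from the double bond of the ketone to the triple bond drawn for carbon monoxide.

Read the starting material as a bridged bicycle. The six-membered ring runs through C1, C8, C4, two methylene carbons and C3, and C7 is a one-atom bridge between C3 and C4. C1 carries the methoxy group and C8 the trifluoromethyl group, and both groups stay on the six-membered ring of the product `COC1=CCCC=C1C(F)(F)F`, which forms beside `[C-]#[O+]`. As drawn, from left to right, this step is a cheletropic loss of carbon monoxide from a cyclic ketone to a diene.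

The saddle point of this step and the minima on both sides were optimised at B3LYP-D3(BJ)/def2-SVP; every other level here is a single point on those geometries. Three questions are open. How high is the barrier at the level that found the geometry? What does the step cost from reactant to separate products? And what do the other levels give for those two numbers?

What follows is electronic energy at B3LYP-D3(BJ)/def2-SVP in the gas phase wherever nothing else is named, with each barrier counted from the reactant at its lowest located minimum. For the climb to the saddle point, the calculation finds a barrier in electronic energy above the reactant at its lowest located minimum at B3LYP-D3(BJ)/def2-SVP in the gas phase that comes to 34.1 kcal/mol. From reactant to products, the result is a reaction energy of 8.9 kcal/mol in electronic energy between the separate, relaxed molecules of the two sides at B3LYP-D3(BJ)/def2-SVP in the gas phase.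

Now keep the structures: a single point on the saddle point gives a barrier in electronic energy above the reactant at its lowest located minimum at PBE0-D3(BJ)/def2-SVP//B3LYP-D3(BJ)/def2-SVP in the gas phase that comes to 40.7 kcal/mol. Going from B3LYP-D3(BJ)/def2-SVP to PBE0-D3(BJ)/def2-SVP//B3LYP-D3(BJ)/def2-SVP, in electronic energy in the gas phase, raises the barrier, counted from the reactant at its lowest located minimum, by 6.7 kcal/mol. For the products, this single point gives a reaction energy of 19.5 kcal/mol in electronic energy between the separate, relaxed molecules of the two sides at PBE0-D3(BJ)/def2-SVP//B3LYP-D3(BJ)/def2-SVP in the gas phase.

The next single point on the saddle point gives a barrier in electronic energy above the reactant at its lowest located minimum at ωB97X-D/def2-SVP//B3LYP-D3(BJ)/def2-SVP in the gas phase that comes to 41.9 kcal/mol. Going from B3LYP-D3(BJ)/def2-SVP to ωB97X-D/def2-SVP//B3LYP-D3(BJ)/def2-SVP, in electronic energy in the gas phase, raises the barrier, counted from the reactant at its lowest located minimum, by 7.9 kcal/mol. The products of the step stand at a reaction energy of 13.0 kcal/mol in electronic energy between the separate, relaxed molecules of the two sides at ωB97X-D/def2-SVP//B3LYP-D3(BJ)/def2-SVP in the gas phase. Outside that comparison, ωB97M-V/def2-TZVP, which benchmarks usually find more accurate, gives this step a barrier of 37.1 kcal/mol and a reaction energy of +5.2 kcal/mol on the same geometries.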